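`F[C@H:7]1[CH2:1][CH:2]=[N:3]1`

For later: the fluorine sits on C7, which also carries one hydrogen and is bonded to N3 and to C1. C1 is a methylene group next to C2, and C2 has a double bond to N3, so these four atoms make up one four-membered ring, with the fluorine on the ring carbon beside nitrogen.

The step as drawn: `F[C@H:7]1[CH2:1][CH:2]=[N:3]1>>F/[CH:7]=[N:3]/[CH:2]=[CH2:1]`.

As drawn, from left to right, this step is a four-electron ring opening of a 1-azetine.

Reading the two sides against each other: C1-C7 breaks and the ring is gone. C1-C2 rises to a double bond, N3-C7 rises to a double bond, and C2-N3 drops to a single bond. The fluorine stays on C7 in the open chain.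

The saddle point and the minima on both sides were optimised at B3LYP-D3(BJ)/def2-SVP, and every other level here is a single point on those geometries. How high is the barrier at each level? What separates the ring from the open chain at each level? And how far does each barrier sit from the one at the geometry's own level?

The level is B3LYP-D3(BJ)/def2-SVP in the gas phase and the energies are given in electronic energy, unless something else is named; a barrier is counted from the reactant at its lowest located minimum. This step starts from a 26.3 kcal/mol barrier in electronic energy above the reactant at its lowest located minimum at B3LYP-D3(BJ)/def2-SVP in the gas phase. The single points open with a 30.1 kcal/mol barrier in electronic energy above the reactant at its lowest located minimum at M06-2X/6-31G(d)//B3LYP-D3(BJ)/def2-SVP in the gas phase. With the other basis set, the calculation arrives at a 29.1 kcal/mol barrier in electronic energy above the reactant at its lowest located minimum at M06-2X/def2-TZVP//B3LYP-D3(BJ)/def2-SVP in the gas phase. The next pair begins with a 28.7 kcal/mol barrier in electronic energy above the reactant at its lowest located minimum at PBE0-D3(BJ)/def2-SVP//B3LYP-D3(BJ)/def2-SVP in the gas phase. Its partner has a 28.1 kcal/mol barrier in electronic energy above the reactant at its lowest located minimum at PBE0-D3(BJ)/def2-TZVP//B3LYP-D3(BJ)/def2-SVP in the gas phase. The series closes with a 30.5 kcal/mol barrier in electronic energy above the reactant at its lowest located minimum at ωB97X-D/def2-SVP//B3LYP-D3(BJ)/def2-SVP in the gas phase.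

Now the two ends of the step, ring against open chain, in the same order. The geometry's own level has a reaction energy of -13.6 kcal/mol in electronic energy between the separate, relaxed molecules of the two sides at B3LYP-D3(BJ)/def2-SVP in the gas phase. The first single point yields a reaction energy of -8.3 kcal/mol in electronic energy between the separate, relaxed molecules of the two sides at M06-2X/6-31G(d)//B3LYP-D3(BJ)/def2-SVP in the gas phase. Beside it stands a reaction energy of -10.1 kcal/mol in electronic energy between the separate, relaxed molecules of the two sides at M06-2X/def2-TZVP//B3LYP-D3(BJ)/def2-SVP in the gas phase. The next pair opens with a reaction energy of -8.6 kcal/mol in electronic energy between the separate, relaxed molecules of the two sides at PBE0-D3(BJ)/def2-SVP//B3LYP-D3(BJ)/def2-SVP in the gas phase. Its partner comes out with a reaction energy of -8.7 kcal/mol in electronic energy between the separate, relaxed molecules of the two sides at PBE0-D3(BJ)/def2-TZVP//B3LYP-D3(BJ)/def2-SVP in the gas phase. The series ends on a reaction energy of -8.1 kcal/mol in electronic energy between the separate, relaxed molecules of the two sides at ωB97X-D/def2-SVP//B3LYP-D3(BJ)/def2-SVP in the gas phase.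

Back to the barrier, for the shifts against the geometry's own level. Taking the levels in the same order, in electronic energy in the gas phase, the change from B3LYP-D3(BJ)/def2-SVP to M06-2X/6-31G(d)//B3LYP-D3(BJ)/def2-SVP raises the barrier, counted from the reactant at its lowest located minimum, by 3.7 kcal/mol. Next, in electronic energy in the gas phase, the change from B3LYP-D3(BJ)/def2-SVP to M06-2X/def2-TZVP//B3LYP-D3(BJ)/def2-SVP raises the barrier, counted from the reactant at its lowest located minimum, by 2.8 kcal/mol. For the following pair, in electronic energy in the gas phase, the change from B3LYP-D3(BJ)/def2-SVP to PBE0-D3(BJ)/def2-SVP//B3LYP-D3(BJ)/def2-SVP raises the barrier, counted from the reactant at its lowest located minimum, by 2.4 kcal/mol. Its partner completes the pair: in electronic energy in the gas phase, the change from B3LYP-D3(BJ)/def2-SVP to PBE0-D3(BJ)/def2-TZVP//B3LYP-D3(BJ)/def2-SVP raises the barrier, counted from the reactant at its lowest located minimum, by 1.7 kcal/mol. To finish, in electronic energy in the gas phase, the change from B3LYP-D3(BJ)/def2-SVP to ωB97X-D/def2-SVP//B3LYP-D3(BJ)/def2-SVP raises the barrier, counted from the reactant at its lowest located minimum, by 4.2 kcal/mol.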